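Look at the starting molecule with me, `c1cncc(-[c:6]2[c:1]([O:9][CH2:7][CH:11]=[CH2:10])[cH:5]c[cH:3][cH:8]2)c1`. What sits on the reacting atoms? C1 is a ring carbon that carries the oxygen O9, and O9 carries an allyl chain: the methylene C7, then C11, then the terminal alkene carbon C10. The neighbouring ring carbon C6 bears a pyridyl ring. Note that C6 has no hydrogen of its own.

Now look at the product, `C1=[CH:5][C:1](=[O:9])[C@@:6](c2cccnc2)([CH2:10][CH:11]=[CH2:7])[CH:8]=[CH:3]1`. What has to happen? C6-C10 forms and O9-C7 breaks. C1-O9 rises to a double bond, and you now have a ketone. C7-C11 rises to a double bond, while C11-C10 drops to a single bond. The allyl chain has turned end for end, and C6 has become a carbon with four carbon neighbours, holding both the pyridyl ring and the allyl group. The six-membered carbon ring is drawn as a cyclohexadienone.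

What does the saddle point look like? Six of the labelled atoms, C6, C1, O9, C7, C11 and C10, form a ring there, in a boat shape, and a bond that changes lies outside that ring. The saddle point and the minima on both sides were optimised at B3LYP-D3(BJ)/def2-SVP; every other level is a single point on those structures.

Before any energy, you need the convention: energies are given in electronic energy at B3LYP-D3(BJ)/def2-SVP in the gas phase, unless something else is named, and a barrier is counted from the reactant at its lowest located minimum.

How high is the barrier, and how does its value differ between levels? Take the shifts before the barriers. In the calculation, set against B3LYP-D3(BJ)/def2-SVP, M06-2X/6-31G(d)//B3LYP-D3(BJ)/def2-SVP raises the barrier, counted from the reactant at its lowest located minimum, by 9.3 kcal/mol, both in electronic energy in the gas phase. With the other basis set, set against B3LYP-D3(BJ)/def2-SVP, M06-2X/def2-TZVP//B3LYP-D3(BJ)/def2-SVP raises the barrier, counted from the reactant at its lowest located minimum, by 9.0 kcal/mol, both in electronic energy in the gas phase. And for the remaining level, set against B3LYP-D3(BJ)/def2-SVP, ωB97X-D/6-311+G(d,p)//B3LYP-D3(BJ)/def2-SVP raises the barrier, counted from the reactant at its lowest located minimum, by 5.5 kcal/mol, both in electronic energy in the gas phase.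

Now the barriers themselves, in the same order of levels: the barrier in electronic energy above the reactant at its lowest located minimum in the gas phase, always with the saddle point and the minima on both sides as optimised at B3LYP-D3(BJ)/def2-SVP, comes to 37.6 kcal/mol at B3LYP-D3(BJ)/def2-SVP, 46.9 kcal/mol at M06-2X/6-31G(d), 46.6 kcal/mol at M06-2X/def2-TZVP and 43.1 kcal/mol at ωB97X-D/6-311+G(d,p).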